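`C[C:7]1(C)[CH:4]=[CH:9][C:3](c2ccc(Br)cc2)=[CH:8][S:5]1>>C[C:7](C)=[CH:4]/[CH:9]=[C:3](/c1ccc(Br)cc1)[CH:8]=[S:5]`

`CC[C:3]1=[CH:8][S:5][C:7](C)(C)[CH:4]=[CH:9]1>>CC/[C:3]([CH:8]=[S:5])=[CH:9]/[CH:4]=[C:7](C)C`

Taken from left to right as drawn, the one reaction is a six-electron ring opening of a 2H-thiopyran, in which the bond from sulfur to the saturated ring carbon breaks, to an open-chain thiocarbonyl compound with a cis middle double bond and so is the other.

The single change between the two structures is the group on C3: a 4-bromophenyl group in the 4-bromophenyl member, an ethyl group in the ethyl member. On the left-hand side of each reaction stands a six-membered ring of S5, C7, C4, C9, C3 and C8. S5 is singly bonded to C7 and to C8, C7 is the saturated ring carbon and bears two methyl groups, and the ring holds two carbon-carbon double bonds, C4-C9 and C3-C8. On the right-hand side of each reaction stands an open chain, its atoms in the sequence S5, C8, C3, C9, C4, C7. The bond changes are the same in both members. S5-C7 is gone, and with it the ring. S5-C8 rises to a double bond, the thiocarbonyl group of the right-hand side. C7-C4 and C9-C3 each rise to a double bond. C4-C9 and C3-C8 each drop to a single bond. The changed group sits on C3 on both sides, and C3 is itself an atom whose bonds change: on the left-hand side it is doubly bonded to C8 and singly to C9, on the right-hand side doubly bonded to C9 and singly to C8. C3 is bonded to neither S5 nor C7; it stands next to C8, the carbon that carries S5.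

Structures are not part of the comparison: reactants and products are the gas-phase ones in both media; what is compared throughout is the electronic reaction energy at B3LYP-D3(BJ)/def2-SVP; reaction energies are ranked with their signs, the more negative being the lower, and not ranked at 1.0 kcal/mol or less apart; either member's reaction energy is a difference between the reactant and the product, each at its lowest located minimum: right-hand side less left-hand side. The reaction energies in the gas phase are 13.3 kcal/mol (the 4-bromophenyl member) and 10.5 kcal/mol (the ethyl member); the difference comes to 2.8 kcal/mol, and the lower value belongs to the ethyl member. The 4-bromophenyl member's reaction energy in a conductor-like polarizable continuum model of acetonitrile amounts to 10.8 kcal/mol, the ethyl member's to 8.4 kcal/mol; the two differ by 2.4 kcal/mol, with the ethyl member the lower. Subtracting the 4-bromophenyl member's reaction energy from the ethyl member's gives the energy of a formal exchange: the ethyl member's reaction forwards, the 4-bromophenyl member's backwards. From the gas phase to the conductor-like model of acetonitrile, -2.5 kcal/mol is the shift of the 4-bromophenyl member's reaction energy and -2.1 kcal/mol that of the ethyl member's: the difference goes from -2.8 kcal/mol to -2.4 kcal/mol, a change of 0.4 kcal/mol. For 222 pairs from 205 reactions of the class, the median shift of a reaction energy is 1.5 kcal/mol in size, the median change of a difference 0.6 kcal/mol; eight in ten differences change by 1.3 kcal/mol or less; 181 pairs can be ranked in the gas phase, and in the conductor-like model of acetonitrile the ranking is unchanged in 173, reversed in none and lost, as too close, in 8; that count includes this pair. Looking ahead to the next pair of this class, the difference in the gas phase serves as the estimate in the conductor-like model of acetonitrile, to within 1.3 kcal/mol eight times out of ten; of the 181 ranked pairs the ranking survives in 173; for a single reaction energy the median shift is 1.5 kcal/mol, two times the difference's 0.6 kcal/mol or more; whether the continuum model is right in itself, these counts do not say. In this pair the difference changes by 0.4 kcal/mol, within the rule's 1.3 kcal/mol; the ethyl member stays the lower member, in the gas phase and in the conductor-like model of acetonitrile.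

How often such an estimate holds was counted on some computed cases of the class; for further cases it may hold less often.

The gas-phase reaction energies are better taken from ωB97M-V/def2-TZVP, which on the same geometries gives +19.5 kcal/mol for the 4-bromophenyl member and +17.5 kcal/mol for the ethyl member.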